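As drawn in `C[N:8]1[C:6](=[O:5])[C:2](=O)[CH:9]=[C:1]1c1c(F)c(F)c(F)c(F)c1F>>C/[N:8]=[C:1](\c1c(F)c(F)c(F)c(F)c1F)[CH:9]=[C:2]=O.[C-:6]#[O+:5]`, a methyl group sits on N8, a pentafluorophenyl ring sits on C1, and a single hydrogen sits on C9.

The step drawn here, read from left to right, is a loss of carbon monoxide from a pyrrole-2,3-dione to an imidoylketene.

The starting molecule has a ring of five atoms: N8, C6, C2, C9 and C1, with C1 joined back to N8. C6 carries the carbonyl oxygen O5 and is bonded to the ring nitrogen, which makes it an amide carbonyl carbon. C2, its neighbour, carries a second carbonyl oxygen, and this oxygen stays on C2 through the step. The two carbonyl groups therefore stand side by side in the ring. C9 and C1 share the one carbon-carbon double bond of that ring, and N8 has three single bonds: to the methyl carbon, to C6 and to C1. The pentafluorophenyl ring has none of its bonds among those that change.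

Two bonds break, N8-C6 and C6-C2, and both belong to the five-membered ring. The ring opens, and C6 departs with O5 still attached. This fragment is carbon monoxide, `[C-:6]#[O+:5]`, drawn with a triple bond between C6 and O5, a formal negative charge on C6 and a formal positive charge on O5. What remains is the open chain `C/[N:8]=[C:1](/[CH:9]=[C:2]=O)c1c(F)c(F)c(F)c(F)c1F`. In it, N8-C1 rises to a double bond, C9-C1 drops to a single bond and C2-C9 rises to a double bond. N8 now bears the methyl group and a double bond to C1, while C2 is the central carbon of a ketene, doubly bonded to both C9 and its oxygen.

On geometries from B3LYP-D3(BJ)/def2-SVP throughout: electronic energies in the gas phase, with barriers from the reactant at its lowest located minimum.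

This step's barrier is 41.7 kcal/mol at M06-2X/def2-TZVP and 42.0 kcal/mol at ωB97M-V/def2-TZVP: it moves by +0.3 kcal/mol.

Of its class 84 steps are computed alike: for them that move has a median of +0.1 kcal/mol, and eight of ten lie between -0.3 kcal/mol and +0.5 kcal/mol: this step lies inside that span.

A small median move, +0.1 kcal/mol: on a next step of this class computed alike allow for 0.4 kcal/mol around the barrier at M06-2X/def2-TZVP with the median added: so near the sum came to the barrier at ωB97M-V/def2-TZVP in eight of ten or more of these steps.

Held against this step: the sum, 41.8 kcal/mol, lies 0.2 kcal/mol from the barrier at ωB97M-V/def2-TZVP, 42.0 kcal/mol: inside the allowance.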